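`c1cc(/[N:4]=[CH:6]/[CH:9]=[CH:3]\[CH3:2])ccn1`

Bonds to make and break: H2-N4 forms and H2-C2 breaks, in `c1cc(/[N:4]=[CH:6]/[CH:9]=[CH:3]\[CH3:2])ccn1>>c1cc([NH:4]/[CH:6]=[CH:9]\[CH:3]=[CH2:2])ccn1`. As drawn, from left to right, this step is a [1,5] sigmatropic shift of hydrogen from a methyl group, cis to the imine carbon and facing the lone pair of nitrogen, to the nitrogen of a 1-azadiene, giving a dienamine.

The left-hand molecule is an imine. N4 is doubly bonded to C6, and the carbon chain runs on from C6 through C9 and C3 to C2, with a double bond between C9 and C3. C2 is a methyl carbon, and H2 is one of its three hydrogens. N4 also carries a pyridine ring, attached through the ring carbon opposite the ring nitrogen. As drawn, that ring and C9 stand trans across the imine double bond, and C6 and C2 stand cis across the double bond between C9 and C3.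

The right-hand molecule is an isomer of the left-hand one, an amine whose nitrogen N4 holds the former H2. C2 is now a methylene end with two hydrogens. C6-N4 drops to a single bond. C9-C6 rises to a double bond. C3-C9 drops to a single bond. C2-C3 rises to a double bond. As drawn, N4 and C3 stand cis across C9-C6. Neither molecule carries a formal charge.

In this class one molecule becomes another; the geometries, the harmonic frequencies and the energies all come from one level, B3LYP-D3(BJ)/def2-SVP in the gas phase; both reaction energies are differences between the reactant and the product, each at its lowest located minimum, product side less reactant side; 298.15 K, every species an ideal gas at 1 atm; the entropy term means minus the temperature times the entropy of the product side less that of the reactant side, so lost entropy shows as a plus. This step's reaction energy is -2.4 kcal/mol in electronic energy and -2.3 kcal/mol in free energy: a correction of +0.1 kcal/mol. The correction splits into +0.7 kcal/mol from zero-point energy and thermal enthalpy and -0.6 kcal/mol from the entropy term. Taking every class together, over 17,607 computed steps in which one molecule becomes another, none larger than 26 non-hydrogen atoms, the corrections centre on a median of +0.1 kcal/mol, with four in five between -1.6 kcal/mol and +3.1 kcal/mol; without a class to go by, the rule by the count of molecules gives the estimate: the electronic reaction energy itself, with a margin of 3.0 kcal/mol. In this one class 193 steps are counted: median correction +1.1 kcal/mol, four fifths of them between +0.3 kcal/mol and +1.9 kcal/mol; the step told here stands under that range. To estimate the reaction energy in free energy of a further step of this class, add 1.1 kcal/mol to its electronic reaction energy and allow a margin of 0.8 kcal/mol, and at least four in five of the counted corrections lie that near the median; the margins told here describe the correction's spread, not the reaction energy's accuracy; the class's margin, 0.8 kcal/mol, is more than half of its median correction's 1.1 kcal/mol: the class's rule tells the sign of the correction rather than its size. Worked on this step, the rule by the count of molecules keeps -2.4 kcal/mol; the calculation has -2.3 kcal/mol; the two lie 0.1 kcal/mol apart, inside the count's margin of 3.0 kcal/mol. Worked with the class's median, -2.4 kcal/mol plus 1.1 kcal/mol comes to -1.3 kcal/mol, which lies 1.0 kcal/mol from the computed -2.3 kcal/mol, outside the class's margin of 0.8 kcal/mol; the nearer estimate is the one by the count of molecules.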